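Which bonds change in the step `CNC(=O)[CH2:1]/[CH:9]=[CH:4]\[CH:7]=[CH2:6]>>CNC(=O)/[CH:1]=[CH:9]\[CH:4]=[CH:7]/[CH3:6]`, and what barrier does the calculation give for it?

The bond to be made is H1-C6 and the bond to be broken is H1-C1. As drawn, from left to right, this step is a [1,5]-sigmatropic hydrogen shift.

The reactant is an open chain of five carbons, C1, C9, C4, C7 and C6, attached through C1 to the carbonyl carbon of an amide whose nitrogen carries one methyl group and one hydrogen. C1 is the saturated carbon of the chain: it bears that carbonyl carbon, C9, H1 and one other hydrogen. C9 and C4 are joined by a double bond and each bears one hydrogen; C1 and C7 stand cis across that bond as drawn. C7 bears one hydrogen and is joined by the second double bond to C6, a methylene end with two hydrogens. A single bond between C4 and C7 links the two double bonds, and H1 has to pass from one end of the five-carbon chain to the other. No bond to the amide nitrogen or the carbonyl oxygen changes.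

All four carbon-carbon bonds of the chain change their order. C1-C9 rises to a double bond. C9-C4 drops to a single bond. C4-C7 rises to a double bond. C7-C6 drops to a single bond.

The product is again a conjugated diene, now with the amide carbonyl carbon attached directly to a double bond. C1 bears that carbonyl carbon and one hydrogen, and C6 is a methyl carbon that holds the former H1. Both new double bonds are cis as drawn.

Barriers from the reactant at its lowest located minimum, in electronic energy, in the gas phase, on geometries optimised at B3LYP-D3(BJ)/def2-SVP. The barrier of this step: 36.3 kcal/mol at B3LYP/def2-SVP; 34.0 kcal/mol at B3LYP-D3(BJ)/def2-SVP; the move, -2.3 kcal/mol. The 502 steps of its class computed alike show -1.2 kcal/mol in the median for that change, eight of ten between -2.9 kcal/mol and +0.6 kcal/mol: this step lies inside that span. In eight of ten or more of these steps the class's median, added to the barrier at B3LYP/def2-SVP, gave the barrier at B3LYP-D3(BJ)/def2-SVP to within 1.8 kcal/mol: on a next step of the class computed alike allow for that much. This step's own sum, 35.1 kcal/mol, misses its barrier at B3LYP-D3(BJ)/def2-SVP by 1.1 kcal/mol: within the allowance.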